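A: Start from the reactant as drawn, `[N-:3]1[O:9][CH:7]=[NH+:5][C@@H:6]1[NH2:2]`. It is a five-membered ring. C6 carries the amino nitrogen N2 and sits between the anionic N3 and the protonated N5. C7 bears one hydrogen, is double-bonded to N5 and single-bonded to O9, and O9 is joined to N3.

B: And the product, `[N:3]1=[CH:6][NH:5][CH:7]([NH2:2])[O:9]1`?

A: The same five ring atoms in the same sequence, but the amino group now stands on C7. So the N2-C6 bond breaks and the C7-N2 bond forms. As drawn, C6-N3 rises to a double bond and C7-N5 drops to a single bond. The formal charges on N3 and N5 are gone.

B: N2 moves from C6 to C7, with N5 between them. What do the reacting atoms look like at the saddle point?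

A: They form a ring of four atoms there. The saddle point and the minima on both sides were optimised at B3LYP-D3(BJ)/def2-SVP; the other levels are single points on those structures.

B: Then my questions. How high is the barrier of this amino shift, and how much does the number move when the level changes?

A: The convention comes before any number: energies are given in electronic energy at B3LYP-D3(BJ)/def2-SVP in the gas phase, unless something else is named, and a barrier is counted from the minimum at the reactant end of the path.

B: Shifts before barriers, please. Begin with the level that keeps the basis set.

A: In electronic energy in the gas phase, the change from B3LYP-D3(BJ)/def2-SVP to B3LYP/def2-SVP//B3LYP-D3(BJ)/def2-SVP moves the barrier, counted from the minimum at the reactant end of the path, by 0.2 kcal/mol, which counts as about the same.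

B: And the level with the other functional and the other basis set?

A: In electronic energy in the gas phase, the change from B3LYP-D3(BJ)/def2-SVP to ωB97M-V/def2-TZVP//B3LYP-D3(BJ)/def2-SVP lowers the barrier, counted from the minimum at the reactant end of the path, by 1.1 kcal/mol.

B: Now the barriers themselves, in that order of levels.

A: Keeping the structures of the saddle point and of the minima on both sides as B3LYP-D3(BJ)/def2-SVP gave them, the barrier in electronic energy above the minimum at the reactant end of the path in the gas phase is 40.5 kcal/mol at B3LYP-D3(BJ)/def2-SVP, 40.7 kcal/mol at B3LYP/def2-SVP and 39.4 kcal/mol at ωB97M-V/def2-TZVP.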